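The groups at the reacting atoms can be read directly from the reaction as drawn, `CCC(=O)c1cccc[c:5]1[O:2]/[C:1](C)=[N:9]/C>>CCC(=O)c1cccc[c:5]1[N:9](C)[C:1](C)=[O:2]`. As drawn, from left to right, this step is a Chapman rearrangement. The reactant, `CCC(=O)c1cccc[c:5]1[O:2]/[C:1](C)=[N:9]/C`, is an aryl imidate. Its six-membered benzene ring carries two substituents on neighbouring carbons. One is a propanoyl group, a ketone carbonyl that bears an ethyl group. The other is the oxygen O2, attached to the ring carbon C5. O2 links C5 to C1, the carbon of the imidate unit. C1 bears a methyl group and is doubly bonded to N9, and N9 bears a methyl group of its own. Four atoms take part in the change: C5, O2, C1 and N9. C5 carries no hydrogen, and the carbon that bears the propanoyl group is its direct neighbour in the ring, so the ketone group stands next to the carbon where the exchange takes place. The ketone carbonyl, the ethyl group, the two methyl groups and the bonds within the ring stand outside the list of changing bonds, and no bond to hydrogen is among those that change. C5-N9 forms and C5-O2 breaks, so the ring carbon exchanges its oxygen for a nitrogen in the same step. O2-C1 rises to a double bond and C1-N9 drops to a single bond. The product, `CCC(=O)c1cccc[c:5]1[N:9](C)[C:1](C)=[O:2]`, is a tertiary amide: N9 now bears the ring through C5, its methyl group and C1, and C1 is a carbonyl carbon with O2 as its oxygen. Counted from the reactant at its lowest located minimum: electronic energies, gas phase, geometries from B3LYP-D3(BJ)/def2-SVP throughout. +0.8 kcal/mol: by so much this step's barrier moves from B3LYP-D3(BJ)/def2-SVP, 33.7 kcal/mol, to B3LYP-D3(BJ)/def2-TZVP, 34.5 kcal/mol. Among the 117 steps of its class computed alike the median move is -0.5 kcal/mol; between -1.8 kcal/mol and +0.1 kcal/mol lie eight of ten: this step lies over the upper end of that span. A small median move, -0.5 kcal/mol: what counts on a next step of this class computed alike is the allowance, 1.3 kcal/mol around the barrier at B3LYP-D3(BJ)/def2-SVP with the median added: it held in eight of ten or more of these steps. On this step itself 33.7 kcal/mol with the median added gives 33.2 kcal/mol, 1.3 kcal/mol from the 34.5 kcal/mol at B3LYP-D3(BJ)/def2-TZVP: within that allowance; the allowance is the longer of the span's two sides, so a step beyond the span's nearer end can still lie within the allowance; with nothing added the two barriers lie 0.8 kcal/mol apart; this step is one of the 117 steps counted.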